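Which bonds have to be made and broken, atom by atom, in `C[CH2:5][OH:6].CC(C)(Cl)[CH:8]=[O:3]>>C[CH:5]=[O:6].CC(C)(Cl)[CH2:8][OH:3]`? H5-C8 and H6-O3 form; H5-C5 and O6-H6 break.

As drawn, from left to right, this step is an uncatalysed transfer of two hydrogens from an alcohol to a carbonyl group.

What are the two molecules? The alcohol is ethanol, whose oxygen O6 bears H6 and whose carbon C5 bears H5. The other molecule is an aldehyde, with O3 double-bonded to C8.

What do the two products look like? One is acetaldehyde, the other the alcohol in which C8 bears O3 as a hydroxyl group.

What else sits at the reacting atoms? C5 carries a methyl group and one hydrogen beside H5 and O6. C8 carries one hydrogen and a carbon that bears chlorine and two methyl groups.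

What becomes of the two carbon-oxygen bonds? C5-O6 rises to a double bond, and C8-O3 drops to a single bond.

Barriers are told in electronic energy, at B3LYP-D3(BJ)/def2-SVP; a barrier is counted from the separated molecules; nothing was optimised in a solvent model: the gas-phase geometries are kept, and the energy in such a model is computed on them as they are.

This step's barrier is 16.4 kcal/mol in the gas phase and 18.8 kcal/mol in a conductor-like polarizable continuum model of acetonitrile; that makes a shift of +2.4 kcal/mol.

Among the steps counted for the class, 249 in all, this change of medium moves the barrier by +2.4 kcal/mol in the median; +1.7 kcal/mol to +3.0 kcal/mol covers eight of ten steps; this step, itself counted, lies within that span.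

With a further step of the class in view, the class's rule gives that step's barrier in the conductor-like model of acetonitrile as the one in the gas phase plus 2.4 kcal/mol, plus or minus 0.7 kcal/mol (so far does the span reach from its median); the margin tells how well the one medium's barrier can stand in for the other's, nothing on the continuum model's accuracy.

Put to this step, the rule gives 16.4 kcal/mol plus 2.4 kcal/mol, or 18.8 kcal/mol: to the tenth the barrier computed in the conductor-like model of acetonitrile; the barrier in the gas phase, left as it is, lies 2.4 kcal/mol from the value computed in the conductor-like model of acetonitrile. On the same geometries the more reliable ωB97M-V/def2-TZVP gives this step a gas-phase barrier of 24.9 kcal/mol.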